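`C[C@H]1O[C@H](C)[CH2:1][N:6]([CH2:5]1)[C:2](=[O:3])/[CH:4]=[C:7](/c1ccc(cc1)NC(Nc1ccc(c(C(F)(F)F)c1)Cl)=O)C`

The part that moves is C2-N6, the bond joining an amide carbonyl carbon to the nitrogen of a morpholine ring, in the molecule `C[C@H]1O[C@H](C)[CH2:1][N:6]([CH2:5]1)[C:2](=[O:3])/[CH:4]=[C:7](/c1ccc(cc1)NC(Nc1ccc(c(C(F)(F)F)c1)Cl)=O)C`. The step is a rotation around the bond from carbon to nitrogen in a tertiary amide. N6 sits in the ring between the methylene carbons C1 and C5, and each of these is bonded to a ring carbon bearing a methyl group; those methyl-bearing carbons flank the ring oxygen. Both energies and geometries were obtained with OrbMol v2 (a neural network potential). On the other side of the axis, C2 carries the carbonyl oxygen O3 and the alkene carbon C4. A double bond joins C4 to C7, and C7 bears a methyl group and a benzene ring. The para position of that ring holds a urea bridge leading to a second benzene ring, which carries a chlorine atom and a neighbouring trifluoromethyl group.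

The drawing leaves several questions open. Which ring methylene lies beside O3 before the turn, and which after it? How far do the torsions about the axis travel, and where do the ring carbons stand at the top? Does C2-N6 stretch on the way up, and does N6 keep its three bonds in one plane? Do the neighbouring bonds of the carbonyl carbon respond, and does the alkene stay still while the amide turns? How high does the barrier lie, and does the end lie above the start?

C5 and C1 trade places: C5 is on the side of O3 in the starting form, C1 in the final form. The dihedral angle O3-C2-N6-C1 is about 170° in the starting form, 63° at the top of the barrier and about -5° in the final form. The torsion O3-C2-N6-C5 is about -5° in the starting form, -61° at the top of the barrier and about -170° in the final form. At the top of the barrier both groups on N6 lean toward O3, one on each face of the carbonyl plane. C2-N6 moves from 1.36 Å through 1.45 Å at the top of the barrier to 1.37 Å. The total of the bond angles around N6 is 360° in the starting form, about 335° at the top of the barrier and 358° in the final form. At the top of the barrier C2-O3 reads 1.21 Å; it is 1.22 Å in the starting form and 1.22 Å in the final form. C2-C4 goes from 1.49 Å through 1.47 Å at the top of the barrier to 1.49 Å. A turn about C4-C2 comes with the motion. The twist about C4-C2 (zero when flat) is about 30° in the starting form, about 5° at the top of the barrier and about 30° in the final form. The potential imitates ωB97M-V/def2-TZVPD. The energies follow from the same calculation. Barriers start from the starting form, in gas-phase electronic energy. The passage over the top takes a barrier of 16.5 kcal/mol. A single starting conformer underlies the barrier. The step ends 1.3 kcal/mol above its start. The final form faces a return barrier of 15.2 kcal/mol. Just one of the two ways over the top was followed.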